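What is the barrier of the step `O=[C:3]=[CH:9]c1cccs1.Fc1cc(F)cc([CH:5]=[O:4])c1>>O=[C:3]1[C@H:9](c2cccs2)[C@H:5](c2cc(F)cc(F)c2)[O:4]1`, and how does the quoted number depend on starting point, level and medium? C3 carries the ketene oxygen and is doubly bonded to C9. C9 bears the thienyl ring and one hydrogen. In the aldehyde, C5 bears one hydrogen and the difluorophenyl ring, and it is doubly bonded to O4. C9-C5 forms and C3-O4 forms. C9-C3 drops to a single bond, and C5-O4 drops to a single bond. The drawn product holds a four-membered ring.

As drawn, from left to right, this step is a [2+2] cycloaddition of a ketene with a carbonyl compound to a beta-lactone.

The forecaster reasoned that O4 should attack C3 and that C9-C5 should close afterwards. The forecaster reasoned that the thienyl ring should stabilise the ketene and also the negative charge developing at C9. The forecaster thought that the difluorophenyl group should make C5 more electrophilic and O4 less nucleophilic. The forecaster concluded that these effects should pull the barrier in opposite directions. The forecaster reasoned that converting the ketene and carbonyl pi bonds into two new single bonds should release energy, and that losing the cumulene should help. The forecaster expected the four-membered ring and the lost aryl conjugation to give part of that back.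

The level is ωB97M-V/def2-TZVP//B3LYP-D3(BJ)/def2-SVP in the gas phase and the energies are given in electronic energy, unless something else is named; a barrier is counted from the separated molecules. For this step the calculation finds a barrier in electronic energy above the separated molecules at ωB97M-V/def2-TZVP//B3LYP-D3(BJ)/def2-SVP in the gas phase that comes to 21.6 kcal/mol. The blind forecast of 25.0 kcal/mol for the barrier in electronic energy above the separated molecules at ωB97M-V/def2-TZVP//B3LYP-D3(BJ)/def2-SVP in the gas phase lies 3.4 kcal/mol over the calculated value.

A second starting point exists. The same saddle point then carries a barrier in electronic energy above the complex of the two partners at ωB97M-V/def2-TZVP//B3LYP-D3(BJ)/def2-SVP in the gas phase that comes to 25.8 kcal/mol. The distance between the two starting points can also be read at the level that supplied the geometries. Counted from the complex of the two partners the barrier in electronic energy at B3LYP-D3(BJ)/def2-SVP in the gas phase is 6.3 kcal/mol higher than counted from the separated molecules. Keep basis-set superposition in mind: with a double-zeta basis, partners that sit close use each other's basis functions, so the complex and the saddle point both come out a few kcal/mol too low relative to the separated molecules.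

Now the level of theory. With the saddle point and the minima on both sides kept as optimised at B3LYP-D3(BJ)/def2-SVP, the barrier in electronic energy above the separated molecules in the gas phase comes to 12.5 kcal/mol at B3LYP-D3(BJ)/def2-SVP, 17.7 kcal/mol at B3LYP/6-31G(d), 11.9 kcal/mol at PBE0-D3(BJ)/def2-SVP, 22.5 kcal/mol at ωB97X-D/def2-TZVP and 21.6 kcal/mol at ωB97M-V/def2-TZVP. Each change of method has its own shift. First, in electronic energy in the gas phase, the change from B3LYP-D3(BJ)/def2-SVP to B3LYP/6-31G(d)//B3LYP-D3(BJ)/def2-SVP raises the barrier, counted from the separated molecules, by 5.2 kcal/mol. Then, in electronic energy in the gas phase, the change from B3LYP-D3(BJ)/def2-SVP to PBE0-D3(BJ)/def2-SVP//B3LYP-D3(BJ)/def2-SVP moves the barrier, counted from the separated molecules, by 0.6 kcal/mol, which counts as about the same. Finally, in electronic energy in the gas phase, the change from B3LYP-D3(BJ)/def2-SVP to ωB97X-D/def2-TZVP//B3LYP-D3(BJ)/def2-SVP raises the barrier, counted from the separated molecules, by 10.0 kcal/mol.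

The last thing varied is the surrounding medium. Going from the gas phase to a conductor-like polarizable continuum model of acetonitrile at B3LYP-D3(BJ)/def2-SVP, in electronic energy, moves the barrier, counted from the separated molecules, by 0.4 kcal/mol, which counts as about the same, and going from the gas phase to the SMD (solvation model based on density) continuum model of acetonitrile at B3LYP-D3(BJ)/def2-SVP, in electronic energy, moves the barrier, counted from the separated molecules, by 0.0 kcal/mol, which counts as about the same. For the second solvent, going from the gas phase to a conductor-like polarizable continuum model of toluene at B3LYP-D3(BJ)/def2-SVP, in electronic energy, moves the barrier, counted from the separated molecules, by 0.4 kcal/mol, which counts as about the same, and going from the gas phase to the SMD (solvation model based on density) continuum model of toluene at B3LYP-D3(BJ)/def2-SVP, in electronic energy, moves the barrier, counted from the separated molecules, by 0.7 kcal/mol, which counts as about the same.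

The remaining question is where the step leads. The calculation arrives at a reaction energy of -27.0 kcal/mol in electronic energy between the minima at the two ends of the path at ωB97M-V/def2-TZVP//B3LYP-D3(BJ)/def2-SVP in the gas phase. Next comes a reaction energy of -22.3 kcal/mol in electronic energy between the minima at the two ends of the path at B3LYP-D3(BJ)/def2-SVP in the gas phase. The third figure is a reaction energy of -31.3 kcal/mol in electronic energy between the separate, relaxed molecules of the two sides at ωB97M-V/def2-TZVP//B3LYP-D3(BJ)/def2-SVP in the gas phase. The blind forecast of -21.0 kcal/mol for the reaction energy in electronic energy between the separate, relaxed molecules of the two sides at ωB97M-V/def2-TZVP//B3LYP-D3(BJ)/def2-SVP in the gas phase lies 10.3 kcal/mol over the calculated value.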